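On the board we have what the forecaster saw: `N(c1cccc2c1C[N:9](C[C@H]2c1ccccc1)C)C(NCC)=O.[CH3:4][Cl:8]>>C(NC(Nc1cccc2c1C[N+:9](C[C@H]2c1ccccc1)([CH3:4])C)=O)C.[Cl-:8]`. What happens here is a halide displacement at carbon by a tertiary amine.

The forecaster thought of two neutral molecules turning into a charge-separated pair. It reasoned that the lone pair of N9 would attack C4 from the back and that chloride would leave. The forecaster argued that only the molecule itself could stabilise that growing separation. It expected a transition state with much ionic character. The forecaster reasoned that the alkyl groups on N9 would donate electron density and help carry the positive charge. It judged that the methyl carbon would be easy to reach. The forecaster thought that the large aromatic framework would stabilise the dipole through polarisation. It pictured the nitrogen-hydrogen groups of the urea bending round towards the departing chloride. The forecaster expected any such contact to lower the barrier and to favour a longer C4-Cl8 bond. It reasoned from a small amine and the same halide as a reference, and it judged that the polarisable substrate and the possible urea help would bring the barrier below that reference. The forecaster expected a stretched C4-Cl8 bond and a well-formed N9-C4 bond at the transition state.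

Let us hold those thoughts on the board and turn to the calculation. The origin of the energies and coordinates is OrbMol v2 (a neural network potential). For the energies we discuss, barriers start from the separated molecules, in gas-phase electronic energy, unless said otherwise.

How high is the climb? The calculation arrives at a 23.6 kcal/mol barrier. The blind guess of 19.0 kcal/mol for the barrier ended up 4.6 kcal/mol too low. One initial conformer lies behind the barrier.

Now we look at the two bonds on the board: N9-C4 forms and C4-Cl8 breaks. For these bonds, GFN2-xTB yielded both the charges and the Wiberg bond orders. At the transition state we read a bond order of 0.42 for N9-C4 in the transition state and a bond order of 0.50 for C4-Cl8.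

Next we take the lengths, beginning with the bond that breaks. The reactant has C4-Cl8 measuring 1.79 Å in the path's first minimum. The optimised saddle point has a C4-Cl8 separation of 2.32 Å in the transition state. The forecast of 2.40 Å for C4-Cl8 lay 0.08 Å too long.

We move across the board to the new bond. The product has N9-C4 at 1.49 Å at the path's end. The saddle point has N9-C4 of length 1.92 Å in the transition structure. The forecast of 2.00 Å for N9-C4 lay 0.08 Å too long. The potential approximates ωB97M-V in def2-TZVPD.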